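`C[C:7](=[O:10])[C:1](c1ccccn1)=[C:2]=[O:3].C[C:9](C(F)(F)F)=[O:4]`

What actually changes in this reaction when the nitrogen of the pyridyl ring moves to another position?

The single change is the place of that ring nitrogen in the pyridyl group on C1. In `C[C:7](=[O:10])[C:1](=[C:2]=[O:3])c1ccccn1` the group is 2-pyridyl, with the nitrogen on the ring atom right beside the one bonded to C1. In `CC(=O)C(=C=O)c1ccncc1` it is 4-pyridyl, with the nitrogen opposite that ring atom. The partner is `CC(=O)C(F)(F)F` in both, and everything else stays as it was.

Let us read the reaction, here for the 2-pyridyl member: `C[C:7](=[O:10])[C:1](c1ccccn1)=[C:2]=[O:3].C[C:9](C(F)(F)F)=[O:4]>>C[C:7]1=[C:1](c2ccccn2)[C:2](=[O:3])[O:4][C@:9](C)(C(F)(F)F)[O:10]1`. Two new bonds form, O10-C9 and C2-O4. C7-C1 rises to a double bond, C1-C2 drops to a single bond, O10-C7 drops to a single bond and C9-O4 drops to a single bond.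

Now place the group. It sits on C1. C1 forms no new bond of its own, but both C7-C1 and C1-C2 change, and C2, right beside it, takes the new bond to O4. The other new bond, O10-C9, has its oxygen on C7, the other neighbour of C1.

That leaves three questions. What does moving the nitrogen do to the barrier? How far has each new bond come at the transition state? Where does each member end?

Unless something else is named, an energy here is an electronic energy at ωB97M-V/def2-TZVP on geometries from B3LYP-D3(BJ)/def2-SVP in the gas phase, and a barrier is counted from the separated molecules. For the barrier, the calculation finds that going from the 2-pyridyl member to the 4-pyridyl member lowers the barrier in electronic energy above the separated molecules at ωB97M-V/def2-TZVP//B3LYP-D3(BJ)/def2-SVP in the gas phase by 2.7 kcal/mol, from 8.3 kcal/mol to 5.6 kcal/mol.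

Now for each transition state. By bond order is meant the Wiberg bond order in the IAO basis, by charge the IAO charge, at B3LYP-D3(BJ)/def2-SVP. The transition state is early in both members.

The next bond to ask about is C2-O4, the new bond beside the group, and we set it against O10-C9. How do the two stand in the 2-pyridyl member? At the transition state of the 2-pyridyl member, O10-C9 and C2-O4 are about equally far along, and O10-C9 at the transition state of the 2-pyridyl member, 2.10 Å, and C2-O4, 2.09 Å, are about the same. And in the 4-pyridyl member? O10-C9 and C2-O4 are about equally far along at the transition state of the 4-pyridyl member, and O10-C9 at the transition state of the 4-pyridyl member, 2.10 Å, and C2-O4, 2.08 Å, are about the same.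

What about the four atoms of the new bonds, when the two members are set side by side? Across the pair, the two members are about the same in the O10-C9 distance, the C2-O4 distance, the charge on O10, the charge on C2, the charge on C9 and the charge on O4, all at the transition state.

Then the end of the step, `CC1=C(c2ccccn2)C(=O)O[C@](C)(C(F)(F)F)O1` for the one member and `CC1=C(c2ccncc2)C(=O)O[C@@](C)(C(F)(F)F)O1` for the other. Comparing the two ends, the reaction energy in electronic energy between the separate, relaxed molecules of the two sides at ωB97M-V/def2-TZVP//B3LYP-D3(BJ)/def2-SVP in the gas phase for the 2-pyridyl member, -28.7 kcal/mol, is higher than that for the 4-pyridyl member, -32.3 kcal/mol.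

Last comes the barrier on the method used for the geometries, for you to set beside the figures above. There the calculation shows that the barrier in electronic energy above the separated molecules at B3LYP-D3(BJ)/def2-SVP in the gas phase for the 4-pyridyl member, 1.2 kcal/mol, is lower than that for the 2-pyridyl member, 4.1 kcal/mol.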